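What can be read off the structures as drawn? The hydrogen member is `C=[C:1]1[C:8](N)=[CH:9]O[CH2:2]1`, a ring of five atoms holding one oxygen. C1 bears a methylene group outside the ring, C8 bears an amino group, and C9 and C2 each sit beside the ring oxygen. The methyl member, `C=[C:1]1[C:8](N)=[C:9](C)O[CH2:2]1`, has the same ring and the same groups, with a methyl group on C9 where the other has a hydrogen.

Which bonds must change? In the products, `C=[C:1]=[C:8](N)[C@H:9]1O[CH2:2]1` and `C=[C:1]=[C:8](N)[C@@:9]1(C)O[CH2:2]1`, C2-C9 forms and C2-C1 breaks. C2, C9 and the oxygen now make a ring of three atoms. C8-C1 rises to a double bond, and C8-C9 drops to a single bond.

Where does the varied group sit? It sits on C9 itself, an atom that gains a bond.

What would one expect from that? The forecaster reasoned that a methyl group on the double bond of the reactant would stabilise it, and that this help would be lost as C9 becomes tetrahedral. The forecaster argued further that C2 would find its approach to C9 impeded by the methyl group. The hydrogen member was therefore expected to have the easier climb.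

How are the energies counted? Throughout, unless something else is named, an energy here is an electronic energy at B3LYP-D3/TZVP in the gas phase, and a barrier is counted from the reactant as the data set optimised it on its own. The energies are the RGD1 data set's own, at B3LYP-D3/TZVP; the set assigned each saddle point to its reaction with a trained classifier and reports no path followed from any of them at a DFT level; bond orders and charges are ours, at B3LYP-D3(BJ)/def2-SVP on the data set's geometries.

What does the change do to the barrier? By the calculation, the barrier in electronic energy at B3LYP-D3/TZVP in the gas phase (above the reactant as the data set optimised it on its own) of the methyl member and that of the hydrogen member lie 0.0 kcal/mol apart, which counts as about the same. On the two barriers: the blind forecast that the hydrogen member would have the lower barrier does not hold: the barrier in electronic energy at B3LYP-D3/TZVP in the gas phase (above the reactant as the data set optimised it on its own) for the hydrogen member, 86.4 kcal/mol, and that for the methyl member, 86.4 kcal/mol, are about the same.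

What do the two saddle points show? A word on the measure is needed here: the bond orders are of Wiberg's kind, in the IAO basis, at B3LYP-D3(BJ)/def2-SVP on the data set's geometries. The varied group stands on C9. The bond to ask about next is C2-C9, then C2-C1. By the calculation, the two members are about the same in the mean share of their change in bond order that the two forming and breaking bonds have made, the share of its change in bond order that C2-C9 has made, the share of its change in bond order that C2-C1 has made and the synchronicity, all at the transition state. On the position of the saddle point, the transition state is late in both members.

What separates the two sides of the step in energy? The calculation gives a reaction energy of 35.9 kcal/mol in electronic energy at B3LYP-D3/TZVP in the gas phase (between the molecules of the two sides, each as the data set optimised it on its own) for the hydrogen member. It gives a reaction energy of 35.9 kcal/mol in electronic energy at B3LYP-D3/TZVP in the gas phase (between the molecules of the two sides, each as the data set optimised it on its own) for the methyl member. Set side by side, the reaction energy in electronic energy at B3LYP-D3/TZVP in the gas phase (between the molecules of the two sides, each as the data set optimised it on its own) for the hydrogen member, 35.9 kcal/mol, and that for the methyl member, 35.9 kcal/mol, are about the same.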